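`N#CC[N:6]=[N+:2]=[N-:3].CC(=O)c1ccc([C:5]#[CH:4])cc1`

Put a cyanomethyl group on N6 in place of a methyl group: what happens to the barrier of this ring closure, and what changes at the transition state?

The two reactions have to stand side by side. The cyanomethyl member is `N#CC[N:6]=[N+:2]=[N-:3].CC(=O)c1ccc([C:5]#[CH:4])cc1>>CC(=O)c1ccc(-[c:5]2[n:6](CC#N)[n:2][n:3][cH:4]2)cc1`, and the methyl member is `C[N:6]=[N+:2]=[N-:3].CC(=O)c1ccc([C:5]#[CH:4])cc1>>CC(=O)c1ccc(-[c:5]2[n:6](C)[n:2][n:3][cH:4]2)cc1`. The other partner, `[CH:4]#[C:5]c1ccc(C(C)=O)cc1`, is the same in both, with a triple bond between C5 and C4; C5 carries the benzene ring and C4 the terminal hydrogen. In each reaction N6-C5 and N3-C4 form, and a ring of five atoms closes: C5, N6, N2, N3 and C4. In the cyanomethyl member a methylene carbon stands between N6 and the cyano group. In the methyl member N6 carries a plain methyl group. The change therefore sits directly on an atom that gains a bond.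

Several things are open. Does the group alter the barrier at all, and by how much? How do N6-C5 and N3-C4 stand at each transition state? Does the charge on any reacting atom differ?

The size of the effect has to be known before anything else. One convention applies to what comes: unless something else is named, barriers are counted from the separated molecules and given in electronic energy, in the gas phase, at ωB97M-V/def2-TZVP//B3LYP-D3(BJ)/def2-SVP. On that footing, from the cyanomethyl member to the methyl member the barrier in electronic energy above the separated molecules at ωB97M-V/def2-TZVP//B3LYP-D3(BJ)/def2-SVP in the gas phase goes up by 1.5 kcal/mol, from 17.2 kcal/mol to 18.7 kcal/mol.

That gives one number for each member. What remains to be known is what each saddle point looks like, and two terms need fixing for that: bond orders are Wiberg bond orders in the IAO basis and charges are IAO charges, at B3LYP-D3(BJ)/def2-SVP. Where on the path does each saddle point stand? In the calculation, the transition state is early in both members.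

The group stands on N6. The bond to ask about next is N6-C5, with N3-C4 as its partner. How do these two compare in the methyl member? The computed structure answers: N3-C4 and N6-C5 are about equally far along at the transition state of the methyl member. And across the pair, with the reacting atoms set side by side? Here the two members are about the same in the mean share of their change in bond order that the two forming bonds have made, the charge on N6, the charge on C5, the charge on C4 and the synchronicity, all at the transition state.

That leaves N3, the terminal nitrogen, two bonds away from N6 and the atom that joins C4. What charge does it carry in each member? The calculation has it that the charge on N3 at the transition state of the cyanomethyl member, -0.12 e, is more positive than that at the transition state of the methyl member, -0.16 e.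

Where does the step end? For the two triazole products, the reaction energy in electronic energy between the separate, relaxed molecules of the two sides at ωB97M-V/def2-TZVP//B3LYP-D3(BJ)/def2-SVP in the gas phase for the methyl member, -74.4 kcal/mol, is lower than that for the cyanomethyl member, -73.2 kcal/mol.

One check remains: what does the method behind the geometries say of the two barriers? There, the barrier in electronic energy above the separated molecules at B3LYP-D3(BJ)/def2-SVP in the gas phase for the cyanomethyl member, 11.3 kcal/mol, is lower than that for the methyl member, 13.1 kcal/mol.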